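`C[N:6]([C:8]#N)[CH2:4][N:1](C)C`

Two nitrogens flank the methylene carbon C4 of the reactant: N1 bears two methyl groups, and N6 bears one methyl group and a cyano group, whose carbon is C8, in the step drawn as `C[N:6]([C:8]#N)[CH2:4][N:1](C)C>>C[N:6]=[CH2:4].C[N:1](C)[C:8]#N`. The class of this step gathers steps that start from one molecule, drawn from a public data set and recomputed alike, in each of which, as here, a carbon-nitrogen bond forms, two carbon-nitrogen bonds break and a carbon-nitrogen single bond becomes a double bond. The class takes in which changing bonds share an atom and leaves out all else in a structure; in size the members go up to 10 non-hydrogen atoms.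

The reactant is one open-chain molecule, and in it N1 and C8 stand three bonds apart, by way of C4 and N6. N6-C8 breaks and N1-C8 forms, which moves the cyano group from N6 to N1. C4-N1 breaks in the same step, which parts N1 from the methylene carbon. At the saddle point N1, C4, N6 and C8 are the reacting atoms and form a ring of four atoms. Two molecules stand on the product side. C4-N6 rises to a double bond, which gives an imine in which C4 bears two hydrogens and N6 its methyl group. The new bond N1-C8 gives dimethylcyanamide, in which N1 bears its two methyl groups and the cyano group.

Both barriers are electronic energies in the gas phase, counted from the minimum at the reactant end of the path, on geometries from B3LYP-D3(BJ)/def2-SVP. 66.5 kcal/mol at B3LYP-D3(BJ)/def2-SVP, 71.2 kcal/mol at ωB97M-V/def2-TZVP: this step's barrier moves by +4.7 kcal/mol between the two. For that change the class's median is +0.1 kcal/mol over 162 steps computed alike; eight of ten lie between -2.4 kcal/mol and +4.5 kcal/mol; this step lies over the upper end of that span. The class's median move is small, +0.1 kcal/mol, so it is the allowance that counts; for a next step of this class computed alike, add the class's median to its barrier at B3LYP-D3(BJ)/def2-SVP and allow 4.4 kcal/mol either way for the barrier at ωB97M-V/def2-TZVP: of the steps counted, eight of ten or more bear that out. Taken as it is, this step's barrier at B3LYP-D3(BJ)/def2-SVP misses the one at ωB97M-V/def2-TZVP by 4.7 kcal/mol; adding the median gives 66.6 kcal/mol and leaves 4.6 kcal/mol: outside the allowance. This step is itself among the 162 steps counted.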